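A: In `CC(=O)c1ccccc1-[n:1]1[n:4][n:3][c:5](C)[n:8]1`, N1 carries a phenyl ring with an acetyl group on the adjacent ring carbon, and C5 carries a methyl group. Round the tetrazole ring, N1 is bonded to N4 and N8, and N3 stands between N4 and C5.

B: And the change as drawn?

A: The step as drawn is `CC(=O)c1ccccc1-[n:1]1[n:4][n:3][c:5](C)[n:8]1>>CC(=O)c1ccccc1[N-:1][N+:8]#[C:5]C.[N:4]#[N:3]`. As drawn, from left to right, this step is a loss of dinitrogen from a 2,5-disubstituted tetrazole to a nitrile imine.

B: Which bonds go?

A: C5-N3 breaks and N1-N4 breaks, and the N4-N3 pair leaves as dinitrogen. In the other product as drawn, N8 carries a formal positive charge, N1 a formal negative one, and C5 is triply bonded to N8.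

B: What should one expect from the structures alone?

A: The forecaster reasoned that the departing dinitrogen supplied all the driving force. It reasoned that the cost lay in cleaving two bonds of a stabilised ring. It thought dinitrogen would repay only part of that cost, so the step should end uphill. It expected the saddle point to lie above the product. It also expected the substituents to ease the barrier.

B: How high is the climb, then?

A: The level is ωB97M-V/def2-TZVP//B3LYP-D3(BJ)/def2-SVP in the gas phase and the energies are given in electronic energy, unless something else is named; a barrier is counted from the reactant at its lowest located minimum. The calculation gives a barrier in electronic energy above the reactant at its lowest located minimum at ωB97M-V/def2-TZVP//B3LYP-D3(BJ)/def2-SVP in the gas phase that comes to 45.6 kcal/mol. The blind forecast of 42.0 kcal/mol for the barrier in electronic energy above the reactant at its lowest located minimum at ωB97M-V/def2-TZVP//B3LYP-D3(BJ)/def2-SVP in the gas phase came out 3.6 kcal/mol too low.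

B: That is bare electronic energy. What comes with vibrations?

A: Zero-point energy brings a barrier in electronic energy with zero-point energy above the reactant at its lowest located minimum at ωB97M-V/def2-TZVP//B3LYP-D3(BJ)/def2-SVP in the gas phase that comes to 42.3 kcal/mol. Next stands a barrier in enthalpy above the reactant at its lowest located minimum at ωB97M-V/def2-TZVP//B3LYP-D3(BJ)/def2-SVP in the gas phase that comes to 42.8 kcal/mol.

B: And free energy?

A: The harmonic treatment gives us a barrier in free energy (harmonic, 1 atm) above the reactant at its lowest located minimum at ωB97M-V/def2-TZVP//B3LYP-D3(BJ)/def2-SVP in the gas phase that comes to 41.8 kcal/mol.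

B: What does the treatment of low modes after Grimme do?

A: It places each vibration's entropy between that of a harmonic oscillator and that of a free rotor, the softer the vibration the closer to the rotor, while zero-point energy and enthalpy stay harmonic. With it and the other standard state we have a barrier in free energy (low modes after Grimme, 1 M) above the reactant at its lowest located minimum at ωB97M-V/def2-TZVP//B3LYP-D3(BJ)/def2-SVP in the gas phase that comes to 41.9 kcal/mol.

B: Now keep the geometries and vary the functional. What then?

A: On the geometries optimised at B3LYP-D3(BJ)/def2-SVP, the saddle point's and those of the minima on both sides, the barrier in electronic energy above the reactant at its lowest located minimum in the gas phase comes to 36.6 kcal/mol at B3LYP-D3(BJ)/def2-SVP, 43.7 kcal/mol at PBE0-D3(BJ)/def2-TZVP, 45.3 kcal/mol at ωB97X-D/6-311+G(d,p), 46.0 kcal/mol at ωB97X-D/def2-TZVP and 45.6 kcal/mol at ωB97M-V/def2-TZVP.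

B: Measured against the level that made the geometries?

A: Going from B3LYP-D3(BJ)/def2-SVP to ωB97X-D/def2-TZVP//B3LYP-D3(BJ)/def2-SVP, in electronic energy in the gas phase, raises the barrier, counted from the reactant at its lowest located minimum, by 9.4 kcal/mol.

B: And a continuum around the molecule?

A: Going from the gas phase to the SMD (solvation model based on density) continuum model of acetonitrile at B3LYP-D3(BJ)/def2-SVP, in electronic energy, raises the barrier, counted from the reactant at its lowest located minimum, by 3.2 kcal/mol.

B: Where does the step lead?

A: The path shows a reaction energy of 17.3 kcal/mol in electronic energy between the minima at the two ends of the path at ωB97M-V/def2-TZVP//B3LYP-D3(BJ)/def2-SVP in the gas phase. The blind forecast of 22.0 kcal/mol for the reaction energy in electronic energy between the separate, relaxed molecules of the two sides at ωB97M-V/def2-TZVP//B3LYP-D3(BJ)/def2-SVP in the gas phase came out 3.2 kcal/mol too high.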